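Two bonds have to be broken in `FC(F)c1ccc([C:4]2=[CH:3][C:10](=[O:7])[C:2](=[O:6])[O:9]2)cc1>>FC(F)c1ccc([C:4]([CH:3]=[C:10]=[O:7])=[O:9])cc1.[C-:2]#[O+:6]`, O9-C2 and C2-C10, and none has to be made between atoms that start apart. The step drawn here, read from left to right, is a loss of carbon monoxide from a furan-2,3-dione to an alpha-oxoketene. The reactant `[O:7]=[C:10]1[CH:3]=[C:4](c2ccc(C(F)F)cc2)[O:9][C:2]1=[O:6]` holds a five-membered ring of four carbons and one oxygen, running O9, C2, C10, C3, C4 and back to O9. C2 is the carbonyl carbon of a cyclic ester: it bears O6 through a double bond and stands between the ring oxygen O9 and C10. C10 is a ketone carbon, doubly bonded to O7 and joined to C3. C3 carries one hydrogen and a double bond to C4. C4 is bonded to O9 and bears an aryl group, a benzene ring with a difluoromethyl group para to C4. Breaking O9-C2 and C2-C10 opens the ring and releases C2 with O6 as carbon monoxide `[C-:2]#[O+:6]`, drawn with a triple bond between the two atoms, a formal negative charge on C2 and a formal positive charge on O6. In the open-chain product `[O:7]=[C:10]=[CH:3][C:4](=[O:9])c1ccc(C(F)F)cc1`, O9-C4 rises to a double bond, and C4 is now a ketone carbon bearing the aryl group. C10-C3 rises to a double bond, and C10 now bears two double bonds, one to C3 and one to O7. C3-C4 drops to a single bond. Gas phase, electronic energies, barriers from the reactant at its lowest located minimum; the geometries come from B3LYP-D3(BJ)/def2-SVP. This step's barrier is 28.1 kcal/mol at B3LYP-D3(BJ)/def2-SVP and 25.0 kcal/mol at B3LYP-D3(BJ)/def2-TZVP: it moves by -3.1 kcal/mol. For that change the class's median is -3.4 kcal/mol over 334 steps computed alike; eight of ten lie between -4.3 kcal/mol and -2.9 kcal/mol; this step lies inside that span. The barrier at B3LYP-D3(BJ)/def2-TZVP of a next step computed alike is estimated by its barrier at B3LYP-D3(BJ)/def2-SVP with the class's median added, give or take 0.9 kcal/mol: in the class itself that held for eight of ten or more of the steps. With nothing added this step's barrier at B3LYP-D3(BJ)/def2-SVP lies 3.1 kcal/mol from the one at B3LYP-D3(BJ)/def2-TZVP; the class's median brings it to 24.7 kcal/mol, which is 0.3 kcal/mol off: within the allowance. This step is itself among the 334 steps counted.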